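`C[Se@:7](=[O:9])[C@:8](C)(c1ccc([N+](=O)[O-])cc1)[CH3:6]`

Which bonds have to be made and which broken between H6, O9, C6, C8 and Se7 in `C[Se@:7](=[O:9])[C@:8](C)(c1ccc([N+](=O)[O-])cc1)[CH3:6]>>C[Se:7][OH:9].C[C:8](c1ccc([N+](=O)[O-])cc1)=[CH2:6]`?

The step drawn here, read from left to right, is a selenoxide syn elimination.

One bond forms, H6-O9, and two break, H6-C6 and C8-Se7. H6 passes from C6 to O9. C6-C8 rises to a double bond, and Se7-O9 drops to a single bond. At the transition state the reacting atoms form a ring of five atoms.

What stands on the left? It is one molecule, `C[Se@](=O)C(C)(C)c1ccc([N+](=O)[O-])cc1`. Se7 carries a methyl group, the doubly bonded O9 and C8, and the drawing gives neither Se7 nor O9 a formal charge. C8 carries no hydrogen. Its carbon neighbours are C6, a further methyl group and a benzene ring with a nitro group para to C8. C6 is itself a methyl carbon, and H6 is one of its three hydrogens.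

What stands on the right? There are two molecules. In `C[Se:7][OH:9]`, Se7 has two neighbours, a methyl carbon and O9, and O9 carries the former H6 as a hydroxyl hydrogen. The other molecule, `[CH2:6]=[C:8](C)c1ccc([N+](=O)[O-])cc1`, is an alkene. C6 is its methylene end, and C8 carries a methyl group and the nitro-substituted benzene ring.

Each reaction energy is taken between the separate, relaxed molecules of the two sides; one set of geometries, optimised at B3LYP-D3(BJ)/def2-SVP, serves both levels; electronic energies in the gas phase are used throughout.

The reaction energy of this step is 0.4 kcal/mol at M06-2X/def2-TZVP, 1.7 kcal/mol at ωB97M-V/def2-TZVP: the reaction energy shifts by +1.3 kcal/mol.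

Within the class, over 99 counted steps, the median shift is +1.0 kcal/mol and eight of ten fall between +0.6 kcal/mol and +1.4 kcal/mol; this step, one of those counted, lies inside that span.

With a further step of this class in hand, the reaction energy at ωB97M-V/def2-TZVP is estimated as the one at M06-2X/def2-TZVP plus 1.0 kcal/mol, with a margin of 0.4 kcal/mol, as far as that span reaches from the median; the margin tells how well the one level can stand in for the other in this class, not how accurate either is.

For this step the rule yields 0.4 kcal/mol plus 1.0 kcal/mol, that is 1.4 kcal/mol; at ωB97M-V/def2-TZVP the calculation gives 1.7 kcal/mol, 0.3 kcal/mol away, inside the margin.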